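Student: How high does the barrier come out when `NC(CC=O)C(O)O` splits into `O=CO` and `NC1CC1O`, and what does the transition state look like?

Tutor: Let us begin where a forecaster began who saw only the drawn structures and no number. The forecaster pictured the carbon that bears the two hydroxyl groups giving up a hydroxyl hydrogen while its carbon-carbon bond opens. It reasoned that the neighbouring carbon would take on negative character and would turn to the aldehyde carbon. The aldehyde oxygen was expected to pick up the hydrogen.

On the barrier, the forecaster argued that closing a three-membered ring should be costly. It thought that opening a carbon-carbon single bond in a neutral molecule with no charged helper should be expensive as well. The forecaster judged that the new carbon-oxygen double bond and the new bond from oxygen to hydrogen would repay a share of that cost. The amino group was expected neither to help nor to hinder, and the second hydroxyl group was expected to help the forming carbonyl group. A high barrier was what the forecaster concluded.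

On the geometry, the forecaster expected the breaking carbon-carbon bond to be stretched but not gone, since it thought that the attacking carbon would need the leaving fragment to have moved off. The hydrogen was expected to sit about equally between its two oxygens. The forecaster reasoned that bond making and bond breaking would be comparably progressed, so that the transition state should be central.

Now read the labelled reaction yourself: `N[CH:1](C[CH:5]=[O:7])[CH:8](O)[OH:2]>>O[CH:8]=[O:2].N[CH:1]1C[CH:5]1[OH:7]`. Between the reactant and the products C1-C5 forms and O7-H2 forms, while C8-C1 breaks and O2-H2 breaks. C8-O2 rises to a double bond, and C5-O7 drops to a single bond. The atoms C1, C8, O2, H2, O7 and C5 are the reacting atoms, and they form a ring of six at the transition state. The product `NC1CC1O` holds a ring of three carbon atoms as drawn.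

The energies are electronic energies at B3LYP-D3/TZVP in the gas phase, each side as the set optimised it, each molecule on its own: the energies and the saddle point come from the RGD1 data set, which assigned the saddle point to this reaction with a trained classifier and reports no path followed from it at a DFT level. Ours are the bond orders (Wiberg, IAO basis) and the IAO charges, at B3LYP-D3(BJ)/def2-SVP on the set's geometries.

Take the carbon-carbon bond to the leaving fragment. The optimised saddle point has C8-C1 at 2.17 Å at the transition state. On that length, the forecast of 2.15 Å for C8-C1 was 0.02 Å too short, which counts as a hit. Next comes the hydrogen and the oxygen that gives it up. The same structure shows O2-H2 at 1.18 Å. The forecast of 1.25 Å for O2-H2 was 0.07 Å too long, which counts as a hit. The two forming bonds complete the ring, with C1-C5 at 1.96 Å and O7-H2 at 1.22 Å.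

Lengths of different kinds of bond are awkward to set side by side, and bond orders help here. For the two forming bonds, the bond order of C1-C5 at the transition state, 0.39, and that of O7-H2, 0.40, are about the same. For the two breaking ones, the bond order of C8-C1 at the transition state, 0.42, and that of O2-H2, 0.46, are about the same. The two carbon-oxygen bonds of the ring appear as C8-O2 with a bond order of 1.33 at the transition state and C5-O7 with a bond order of 1.37.

How far has each bond come? As shares of the whole change: C8-C1 has made 56% of its change in bond order, and C1-C5 has made 40% of its change in bond order. For the other three bonds, C1-C5, O7-H2 and O2-H2 are about equally far along at the transition state. Over the whole set, on average the four forming and breaking bonds stand at 46% of their change in bond order at the transition state. The calculation also assigns a synchronicity of 0.93 at the transition state. As for where the saddle point stands between the two sides, the blind forecast that the transition state would be central holds: the transition state is central.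

That leaves the energies you asked about. The two sides differ by a reaction energy that comes to 27.2 kcal/mol. For the back reaction there is a reverse barrier above the separate products that comes to 26.2 kcal/mol. In the forward direction the calculation finds a 53.4 kcal/mol barrier above the reactant. Against this number, the blind forecast of 46.0 kcal/mol for the barrier was 7.4 kcal/mol too low.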